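What separates the two computed barriers of the step `[CH:4]#[N+:5][CH2-:6].Fc1ccccc1[C:9]#[CH:1]>>Fc1ccccc1[C:9]1=[CH:1][CH2:6][N:5]=[CH:4]1`, and what allowance does a next step of its class need?

As drawn, from left to right, this step is a 1,3-dipolar cycloaddition of a nitrile ylide to an alkyne.

In the ylide `[CH:4]#[N+:5][CH2-:6]`, C4 carries one hydrogen and is triple-bonded to N5, which bears a formal positive charge. N5 is singly bonded to C6, a methylene end with a formal negative charge. In the terminal alkyne `[CH:1]#[C:9]c1ccccc1F`, C1 carries one hydrogen and C9 carries a benzene ring, with fluorine on the ring carbon next to the point of attachment. Two new bonds form, C4-C9 and C6-C1, and they close a five-membered ring of C9, C1, C6, N5 and C4 in the product `Fc1ccccc1[C:9]1=[CH:1][CH2:6][N:5]=[CH:4]1`. That ring contains a C9-C1 double bond where the alkyne had a triple bond, and the carbon-nitrogen triple bond of the ylide has become a double bond. C6 is now a neutral methylene carbon between N5 and C1, and the formal charges are gone.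

Counted from the separated molecules: electronic energies, gas phase, geometries from B3LYP-D3(BJ)/def2-SVP throughout. From B3LYP/def2-SVP to B3LYP-D3(BJ)/def2-SVP this step's barrier goes from 11.3 kcal/mol to 5.8 kcal/mol: by -5.5 kcal/mol. The 143 steps of its class computed alike show -6.3 kcal/mol in the median for that change, eight of ten between -9.1 kcal/mol and -5.2 kcal/mol: this step lies inside that span. For a next step of this class computed alike, add the class's median to its barrier at B3LYP/def2-SVP and allow 2.8 kcal/mol either way for the barrier at B3LYP-D3(BJ)/def2-SVP: eight of ten or more of the counted steps lay inside. Two distances for this step: 5.5 kcal/mol between its barriers at B3LYP/def2-SVP and at B3LYP-D3(BJ)/def2-SVP as they stand, 0.8 kcal/mol once the median is added (5.0 kcal/mol): the latter is within the allowance. This step is one of the 143 steps counted.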